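`CC(C)C[C:4]1=[CH:7][CH2:1][C:8](=[O:3])[C@H:9]1C`

There are two bonds to break, C1-C8 and C9-C8, and four that change order, C1-C7, C4-C9, C7-C4 and C8-O3, in this step: `CC(C)C[C:4]1=[CH:7][CH2:1][C:8](=[O:3])[C@H:9]1C>>CC(C)C/[C:4]([CH:7]=[CH2:1])=[CH:9]/C.[C-:8]#[O+:3]`. The step drawn here, read from left to right, is a cheletropic loss of carbon monoxide from a cyclic ketone to a diene.

The reactant is a cyclic ketone with five ring atoms, running C8, C1, C7, C4, C9 and back to C8. C8 is the carbonyl carbon, double-bonded to O3, and it has two carbon neighbours in the ring. One neighbour is C1, a methylene carbon joined onward to C7. The other is C9, which carries one hydrogen and one methyl group and is the one stereocentre of the molecule as drawn. The ring's carbon-carbon double bond lies between C7 and C4. C7 carries one hydrogen, and C4 carries an isobutyl group, attached through its methylene end. C1 and C9 each stand between C8 and one end of that double bond.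

C1-C8 breaks. C9-C8 breaks. No new connection between atoms appears, and each of the other four pairs is already bonded in the reactant. C1-C7 rises to a double bond. C4-C9 rises to a double bond. C7-C4 drops to a single bond. C8-O3 rises to a triple bond. No hydrogen changes its carbon, and the isobutyl group stays on C4.

The ring is gone, and two molecules stand on the right. One is an open-chain diene with a methylene end at C1, and C9 now bears its methyl group and hydrogen on a double bond, drawn with a defined geometry, in place of the stereocentre. The other is carbon monoxide, drawn with a formal negative charge on C8 and a formal positive charge on O3.

B3LYP-D3(BJ)/def2-SVP for energies, geometries and harmonic frequencies alike, an ideal gas at 298.15 K and 1 atm; in this class one molecule passes through the saddle point, and barriers count from the reactant at its lowest located minimum. From electronic to Gibbs free energy a barrier adds three changes: zero-point energy, thermal enthalpy, and entropy times minus the temperature. The barrier goes from 57.4 kcal/mol in electronic energy to 53.7 kcal/mol in free energy: by -3.7 kcal/mol. One molecule keeps its translation and nearly all its rotation: the entropy term alone comes to -1.4 kcal/mol. Over 383 counted reactions of the class: a median of -3.0 kcal/mol, -3.6 kcal/mol to -2.4 kcal/mol for four in five; here it lies under that range. Among these reactions a correction of -3.0 kcal/mol brought the electronic barrier to the one in free energy, within a margin of 0.6 kcal/mol, in at least four cases in five. 57.4 kcal/mol less 3.0 kcal/mol leaves 54.4 kcal/mol; computed: 53.7 kcal/mol; the gap, 0.7 kcal/mol, lies outside the margin.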